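`c1ccc([C:2]2=[C:9](C3OCCO3)[C:8](=[O:10])[C:4](=[O:7])[O:1]2)cc1>>[O+:7]#[C-:4].c1ccc([C:2](=[O:1])[C:9](C2OCCO2)=[C:8]=[O:10])cc1`

`CCC(=O)[C:9]1=[C:2](c2ccccc2)[O:1][C:4](=[O:7])[C:8]1=[O:10]>>CCC(=O)[C:9]([C:2](c1ccccc1)=[O:1])=[C:8]=[O:10].[C-:4]#[O+:7]`

The two reactions shown share their class: either one, taken from left to right as drawn, is a loss of carbon monoxide from a furan-2,3-dione to an alpha-oxoketene.

The two structures differ at one place, the group on C9: a 1,3-dioxolan-2-yl ring in the 1,3-dioxolan-2-yl member and a propanoyl group in the propanoyl member. On the left-hand side of each reaction stands one molecule, a five-membered ring of O1, C2, C9, C8 and C4, with a phenyl group on C2, a double bond between C2 and C9, and two exocyclic oxygens, O10 on C8 and O7 on C4. On the right-hand side stand two molecules: carbon monoxide, made up of C4 and O7, and an open chain in which C2 carries O1 and the phenyl group, and C9 links C2 to the ketene unit of C8 and O10. The bonds O1-C4 and C4-C8 are gone, and the ring is gone with them. O1-C2 rises to a double bond, C8-C9 rises to a double bond, and C4-O7 rises to a triple bond, while C9-C2 drops to a single bond. The changed group is bonded to C9 on both sides, through the ring carbon between its two oxygens in the 1,3-dioxolan-2-yl member and through its carbonyl carbon in the propanoyl member. It therefore sits on an atom whose bonds change, C9 of C8-C9 and C9-C2, and next to C8, one end of the broken C4-C8.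

Which member has the lower, that is the more negative, reaction energy is said only for differences above 1.0 kcal/mol; neither the kind of energy nor the medium changes: each number is an electronic reaction energy in the gas phase; the structures of reactants and products were optimised once, at B3LYP-D3(BJ)/def2-SVP, and both levels use them; both reaction energies are defined alike: the difference between the separate, relaxed molecules of the two sides, with the left-hand side subtracted. Taken at M06-2X/def2-TZVP, the reaction energy is 15.9 kcal/mol in the 1,3-dioxolan-2-yl member's case and 11.3 kcal/mol in the propanoyl member's: the propanoyl member is lower in reaction energy by 4.6 kcal/mol. The 1,3-dioxolan-2-yl member's reaction energy at ωB97M-V/def2-TZVP amounts to 15.3 kcal/mol, the propanoyl member's to 11.0 kcal/mol; the propanoyl member's reaction energy is the lower of the two, by 4.3 kcal/mol. The propanoyl member's reaction energy less the 1,3-dioxolan-2-yl member's equals the energy of an exchange on paper, in which the propanoyl member's reaction runs forwards and the 1,3-dioxolan-2-yl member's backwards. On going from M06-2X/def2-TZVP to ωB97M-V/def2-TZVP the reaction energy of the 1,3-dioxolan-2-yl member shifts by -0.6 kcal/mol, the one of the propanoyl member by -0.3 kcal/mol; with its sign, the difference is -4.6 kcal/mol before and -4.3 kcal/mol after the change, 0.3 kcal/mol apart. Within the class (345 counted pairs from 238 reactions), signs aside, the median is 0.6 kcal/mol for a reaction energy's shift and 0.2 kcal/mol for a difference's change, and 0.7 kcal/mol bounds the change in eight pairs out of ten; 197 pairs can be ranked at M06-2X/def2-TZVP, and at ωB97M-V/def2-TZVP the ranking is unchanged in 184, reversed in none and lost, as too close, in 13; this pair was itself counted. If the pair is a new one of this class, take the difference at ωB97M-V/def2-TZVP to be its value at M06-2X/def2-TZVP: within 0.7 kcal/mol of that value eight times out of ten; the ranking is kept in 184 of 197 ranked pairs; single reaction energies are shifted at least twice as much, 0.6 kcal/mol against 0.2 kcal/mol in the median; the counts compare one setting with the other and give no verdict on either level. Held against that rule, this pair's difference changes by 0.3 kcal/mol, within the rule's 0.7 kcal/mol; at M06-2X/def2-TZVP as at ωB97M-V/def2-TZVP, the lower reaction energy belongs to the propanoyl member.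

How often such an estimate holds was counted on some computed cases of the class; for further cases it may hold less often.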